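Take the ring of five reacting atoms, and read them off the drawn reaction: `C/[N:1]=[N+:3](\C)[N-:2]c1ccc(Br)cc1.C[C:4]#[CH:5]>>C[N:1]1[N:3](C)[N:2](c2ccc(Br)cc2)[C:4](C)=[CH:5]1`. As drawn, from left to right, this step is a 1,3-dipolar cycloaddition of an azimine to an alkyne. Walk round the ring with me. N1 carries a methyl group and is joined by a double bond to N3, which carries a second methyl group and the formal positive charge. N3 is joined to N2, which carries the bromophenyl group and the formal negative charge. On the other molecule, C4 carries a methyl group and C5 a hydrogen, and a triple bond links the two.

What has to happen? Two bonds must form, N1-C5 and N2-C4. N1-N3 drops to a single bond, and the triple bond between C4 and C5 becomes a double bond. The five atoms then make up the ring of the product.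

Now, what do you mean when you say "the barrier" of this step? There is one saddle point, but several numbers can be quoted for it. From which zero do you count? How far does the number move when you change the method? And where does the step end?

Let us fix a convention: the level is ωB97M-V/def2-TZVP//B3LYP-D3(BJ)/def2-SVP in the gas phase and the energies are given in electronic energy, unless something else is named; a barrier is counted from the separated molecules. On that footing the calculation gives a 16.1 kcal/mol barrier in electronic energy above the separated molecules at ωB97M-V/def2-TZVP//B3LYP-D3(BJ)/def2-SVP in the gas phase.

Is that the only starting point you can take? The path has a minimum of its own at the reactant end, the complex of the two partners. The same saddle point carries a 24.3 kcal/mol barrier in electronic energy above the complex of the two partners at ωB97M-V/def2-TZVP//B3LYP-D3(BJ)/def2-SVP in the gas phase.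

What separates the two zeros at the level of the geometry itself? Counted from the complex of the two partners the barrier in electronic energy at B3LYP-D3(BJ)/def2-SVP in the gas phase is 10.1 kcal/mol higher than counted from the separated molecules. One caution: in a basis of this size each partner borrows the other's basis functions once the two are close, which lowers the complex and the transition state by a few kcal/mol against the separated molecules (basis-set superposition).

Now leave the atoms where they are and change only the method. What happens to the number? Keeping the structures of the saddle point and of the minima on both sides as B3LYP-D3(BJ)/def2-SVP gave them, the barrier in electronic energy above the separated molecules in the gas phase is 11.5 kcal/mol at B3LYP-D3(BJ)/def2-SVP, 12.6 kcal/mol at M06-2X/6-31G(d), 10.1 kcal/mol at PBE0-D3(BJ)/def2-SVP, 13.9 kcal/mol at PBE0-D3(BJ)/def2-TZVP and 16.1 kcal/mol at ωB97M-V/def2-TZVP.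

Take the shifts one at a time. To begin with, set against B3LYP-D3(BJ)/def2-SVP, M06-2X/6-31G(d)//B3LYP-D3(BJ)/def2-SVP raises the barrier, counted from the separated molecules, by 1.1 kcal/mol, both in electronic energy in the gas phase. Next, set against B3LYP-D3(BJ)/def2-SVP, PBE0-D3(BJ)/def2-SVP//B3LYP-D3(BJ)/def2-SVP lowers the barrier, counted from the separated molecules, by 1.3 kcal/mol, both in electronic energy in the gas phase. Finally, set against B3LYP-D3(BJ)/def2-SVP, PBE0-D3(BJ)/def2-TZVP//B3LYP-D3(BJ)/def2-SVP raises the barrier, counted from the separated molecules, by 2.5 kcal/mol, both in electronic energy in the gas phase.

And where does the step lead? Look at the far end of the path, the ring with its double bond between C4 and C5. The step shows a reaction energy in electronic energy between the minima at the two ends of the path at ωB97M-V/def2-TZVP//B3LYP-D3(BJ)/def2-SVP in the gas phase that comes to -48.7 kcal/mol. The path also has a reaction energy in electronic energy between the minima at the two ends of the path at B3LYP-D3(BJ)/def2-SVP in the gas phase that comes to -46.5 kcal/mol.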